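What barrier does the calculation give for the cycloaddition `CC(=O)[C:9]#[N+:7][O-:5].COC[C:1]#[CH:4]>>COC[c:1]1[c:9](C(C)=O)[n:7][o:5][cH:4]1`, and what does that barrier come to in each of the settings computed?

The ring in which the bonds change has five atoms at the saddle point: C9, N7 and O5 from one reactant, C1 and C4 from the other. The three-atom part is the nitrile oxide `CC(=O)[C:9]#[N+:7][O-:5]`. In it, C9 is joined by a triple bond to N7, N7 bears a formal positive charge, and O5, joined to N7 by a single bond, bears a formal negative charge. C9 also carries the acetyl group. The two-atom part is the alkyne `COC[C:1]#[CH:4]`. Here C1 and C4 share a triple bond, C4 is the terminal carbon with its hydrogen, and C1 carries the methoxymethyl group.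

Reading the atoms across the arrow, two new bonds are needed: C9-C1 forms between the two carbons that bear substituents, and O5-C4 forms between the oxygen and the terminal carbon. No atom leaves either reactant, and the product `COC[c:1]1[c:9](C(C)=O)[n:7][o:5][cH:4]1` holds every atom of both. The product is an isoxazole, a five-membered ring of C1, C9, N7, O5 and C4. C9-N7 and C1-C4 are drawn triple on the left and end as bonds of this ring. The formal charges on N7 and O5 are gone from the product. The acetyl group and the methoxymethyl group end on neighbouring ring carbons, and the carbonyl group and the ether oxygen stand outside the ring with their bonds as drawn. What remains is the energy of the saddle point.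

Energies are electronic, at B3LYP-D3(BJ)/def2-SVP; the barrier is counted from the complex of the two partners; each number in a solvent rests on single points at the gas-phase geometries and is set against the gas phase; 0.5 kcal/mol or less counts as about the same. The calculation gives a barrier of 16.3 kcal/mol in the gas phase for this step. The conductor-like model raises the barrier by 0.8 kcal/mol in acetonitrile and raises it by 0.5 kcal/mol in toluene: the second counts as about the same as in the gas phase. C4 is the one ring carbon of the product that bears a hydrogen. SMD raises the barrier by 1.3 kcal/mol in acetonitrile and raises it by 1.0 kcal/mol in toluene. O5 links N7 to C4 in the product. The conductor-like model and SMD lie within 0.5 kcal/mol of each other in the barrier, for each solvent. Charges are IAO charges. The labelled atoms are the carbon C9, the nitrogen N7 and the oxygen O5 of the nitrile oxide and the alkyne carbons C1 and C4; at them C9-C1 and O5-C4 form, and C9-N7, N7-O5 and C1-C4 change in bond order. Signs aside, the labelled atoms bear 0.23 e less charge at the transition state than at the reactant end of the path. In every 100 steps computed alike whose labelled atoms bear over 0.10 e less charge, signs aside, at the transition state, acetonitrile in the conductor-like model lowers the barrier in 31, raises it in 32 and leaves it about the same in 37: this step belongs to the 32 with the higher barrier; in SMD acetonitrile raises this step's barrier.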